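Bonds to account for in `C[Si](C)(C)[C:1]1=[C:2](C#N)[C@H:4]2O[C@@H:9]1[CH:6]=[CH:3]2>>C[Si](C)(C)[c:1]1[c:2](C#N)[cH:4]o[cH:9]1.[CH:3]#[CH:6]`: C4-C3 breaks and C9-C6 breaks. The drawing marks no new bond between atoms that were apart. Reading the two sides, C4-C2 rises to a double bond, C1-C9 rises to a double bond and C2-C1 drops to a single bond. C6-C3 rises to a triple bond. In the reactant the oxygen bridges C4 and C9, the trimethylsilyl group is on C1 and the cyano group is on C2. The five-membered ring through C1, C2, C4, the oxygen and C9 stays closed and ends up as the ring of `C[Si](C)(C)c1cocc1C#N`, and C3 and C6 leave as `C#C`.

The step drawn here, read from left to right, is a retro-Diels-Alder loss of an alkyne from a 7-oxanorbornadiene to a furan.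

How high is the saddle point on the way there? What does the step cost between its two ends? And how far do those numbers differ from one level to the next? The saddle point and the minima on both sides were optimised at B3LYP-D3(BJ)/def2-SVP, and every other level below is a single point on those structures.

The level here is B3LYP-D3(BJ)/def2-SVP in the gas phase and the kind of energy electronic energy, save where another is named; a barrier is measured from the reactant at its lowest located minimum. Here the calculation gives a 37.2 kcal/mol barrier at B3LYP-D3(BJ)/def2-SVP in the gas phase, in electronic energy, above the reactant at its lowest located minimum. For the overall step it has a 15.4 kcal/mol reaction energy at B3LYP-D3(BJ)/def2-SVP in the gas phase, in electronic energy, between the separate, relaxed molecules of the two sides.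

The basis set is the thing to change next, with the functional kept. One single point of that kind carries a 39.0 kcal/mol barrier at B3LYP-D3(BJ)/6-31G(d)//B3LYP-D3(BJ)/def2-SVP in the gas phase, in electronic energy, above the reactant at its lowest located minimum. The overall step then comes with an 18.6 kcal/mol reaction energy at B3LYP-D3(BJ)/6-31G(d)//B3LYP-D3(BJ)/def2-SVP in the gas phase, in electronic energy, between the separate, relaxed molecules of the two sides. Set against B3LYP-D3(BJ)/def2-SVP, B3LYP-D3(BJ)/6-31G(d)//B3LYP-D3(BJ)/def2-SVP raises the barrier, counted from the reactant at its lowest located minimum, by 1.8 kcal/mol, both in electronic energy in the gas phase. The next basis set brings a 35.8 kcal/mol barrier at B3LYP-D3(BJ)/def2-TZVP//B3LYP-D3(BJ)/def2-SVP in the gas phase, in electronic energy, above the reactant at its lowest located minimum. Its overall step has an 11.1 kcal/mol reaction energy at B3LYP-D3(BJ)/def2-TZVP//B3LYP-D3(BJ)/def2-SVP in the gas phase, in electronic energy, between the separate, relaxed molecules of the two sides. Set against B3LYP-D3(BJ)/def2-SVP, B3LYP-D3(BJ)/def2-TZVP//B3LYP-D3(BJ)/def2-SVP lowers the barrier, counted from the reactant at its lowest located minimum, by 1.4 kcal/mol, both in electronic energy in the gas phase.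

Now two other functionals, each a single point on those structures. How high does the saddle point stand with each of them, and what shift does each bring? The first of them yields a 38.3 kcal/mol barrier at M06-2X/def2-TZVP//B3LYP-D3(BJ)/def2-SVP in the gas phase, in electronic energy, above the reactant at its lowest located minimum. For the overall step this single point has a 12.1 kcal/mol reaction energy at M06-2X/def2-TZVP//B3LYP-D3(BJ)/def2-SVP in the gas phase, in electronic energy, between the separate, relaxed molecules of the two sides. Set against B3LYP-D3(BJ)/def2-SVP, M06-2X/def2-TZVP//B3LYP-D3(BJ)/def2-SVP raises the barrier, counted from the reactant at its lowest located minimum, by 1.1 kcal/mol, both in electronic energy in the gas phase. The second of them yields a 43.6 kcal/mol barrier at ωB97X-D/def2-SVP//B3LYP-D3(BJ)/def2-SVP in the gas phase, in electronic energy, above the reactant at its lowest located minimum. Its overall step comes with a 19.2 kcal/mol reaction energy at ωB97X-D/def2-SVP//B3LYP-D3(BJ)/def2-SVP in the gas phase, in electronic energy, between the separate, relaxed molecules of the two sides. Set against B3LYP-D3(BJ)/def2-SVP, ωB97X-D/def2-SVP//B3LYP-D3(BJ)/def2-SVP raises the barrier, counted from the reactant at its lowest located minimum, by 6.4 kcal/mol, both in electronic energy in the gas phase.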